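Let us begin with what both reactions share, and put the skeleton on the board in its 3-furyl form: `C[C:4]1(C)[C:8](c2ccoc2)=[CH:9][CH2:7][S:2]1(=O)=O>>C[C:4](C)=[C:8](c1ccoc1)[CH:9]=[CH2:7].O=[S:2]=O`. The difluoromethyl member starts from `C[C:4]1(C)[C:8](C(F)F)=[CH:9][CH2:7][S:2]1(=O)=O`. Each reactant is a five-membered ring containing a sulfur that bears two oxygens. Around the ring we read S2, then C4 with its two methyl groups, then C8, C9 and the methylene carbon C7, which closes back onto S2. In both reactions C4-S2 and C7-S2 break in the same step, and sulfur dioxide leaves. C4-C8 and C9-C7 each rise to a double bond, while C8-C9 drops to a single bond.

Only one thing changes: the group on C8, a 3-furyl ring in one member and a difluoromethyl group in the other. C8 keeps both of its ring bonds, and it stands next to C4, which loses its bond to S2. What does this one group do to the barrier? What happens at the two sulfur bonds, and at C4? Where does each step end?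

Unless the sentence names something else, read every energy as electronic energy at ωB97M-V/def2-TZVP on geometries from B3LYP-D3(BJ)/def2-SVP in the gas phase and every barrier as measured from the reactant at its lowest located minimum. Turning to the barrier, going from the difluoromethyl member to the 3-furyl member lowers the barrier in electronic energy above the reactant at its lowest located minimum at ωB97M-V/def2-TZVP//B3LYP-D3(BJ)/def2-SVP in the gas phase by 1.1 kcal/mol, from 37.0 kcal/mol to 35.9 kcal/mol.

Now we set the two saddle points side by side. Bond orders are Wiberg bond orders in the IAO basis and charges are IAO charges, at B3LYP-D3(BJ)/def2-SVP. On position along the path, the transition state is central in both members. We ask about C4-S2, the bond at the carbon beside the group, and then about C7-S2 at the other end of the ring, along with the charges on C7 and S2. The two members are about the same in the share of its change in bond order that C4-S2 has made, the share of its change in bond order that C7-S2 has made, the charge on C7 and the charge on S2, all at the transition state.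

That leaves C4 itself. Its charges come out as -0.01 e on C4 at the transition state of the 3-furyl member, beside 0.01 e on C4 at the transition state of the difluoromethyl member.

Where does each step end, once the ring has gone and sulfur dioxide has separated? The reaction energy in electronic energy between the separate, relaxed molecules of the two sides at ωB97M-V/def2-TZVP//B3LYP-D3(BJ)/def2-SVP in the gas phase for the 3-furyl member, 20.0 kcal/mol, is lower than that for the difluoromethyl member, 21.5 kcal/mol.

One more pair of barriers goes on the board. The barrier in electronic energy above the reactant at its lowest located minimum at B3LYP-D3(BJ)/def2-SVP in the gas phase for the difluoromethyl member, 23.2 kcal/mol, and that for the 3-furyl member, 22.8 kcal/mol, are about the same.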